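Which bonds of this nitrile imine change in the step drawn, and what stands on each side of it? In `C[C:8]#[N+:5][N-:2][C:7](c1cccc(C#N)c1)=[C:3](C)[CH3:6]>>C/[CH:8]=[N:5]/[N:2]=[C:7](/c1cccc(C#N)c1)[C:3](C)=[CH2:6]`, C8 carries a methyl group and a triple bond to N5; N5 bears the positive formal charge and the neighbouring N2 bears the negative one. N2 is bonded to C7, which carries a phenyl ring with a cyano group meta to C7, and a double bond to C3. C3 carries two methyl groups; the carbon of one of them is C6, and H6 is one of its three hydrogens.

The step drawn here, read from left to right, is a [1,6] shift of hydrogen from a methyl group, cis to the dipole on the far carbon of the vinyl group, to the nitrile carbon of an N-vinyl nitrile imine, giving an azine. This shift is one of two rival steps of this nitrile imine, and this calculation does not show it to beat the other, ring closure to a 4H-pyrazole.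

The molecule on the left is the nitrile imine, with C7 and C3 as its two vinyl carbons and C8 as its nitrile carbon. The molecule on the right is the azine, a neutral chain in which C8 and C7 each end a carbon-nitrogen double bond and the two nitrogens lie between them, with no formal charge on any atom. One bond is new on the product side, H6-C8, and one is gone, H6-C6: H6 passes from C6 to C8. C8 now has one hydrogen, and C6 has two and has become the methylene end of an isopropenyl group on C7. C6-C3 rises to a double bond, and C3-C7 drops to a single bond. C7-N2 rises to a double bond. N5-C8 is a triple bond in the nitrile imine and a double bond in the azine.

All energies are electronic energies in the gas phase; reaction energies are differences between the reactant and the product, each at its lowest located minimum; the geometries come from B3LYP-D3(BJ)/def2-SVP and stay the same at both levels. This step's reaction energy reads -23.6 kcal/mol at M06-2X/def2-TZVP and -27.2 kcal/mol at ωB97M-V/def2-TZVP; the shift is -3.6 kcal/mol. In this class, with 99 steps counted, the median shift is -3.7 kcal/mol and eight of ten fall between -5.1 kcal/mol and -2.9 kcal/mol; among those counted, this step lies inside that span. For a further step of this class, its reaction energy at M06-2X/def2-TZVP less 3.7 kcal/mol stands for the one at ωB97M-V/def2-TZVP; 1.4 kcal/mol is the margin, as far as that span reaches from the median; such a margin covers the move from one level to the other and says nothing of the error left at the second. This step by the rule: -23.6 kcal/mol less 3.7 kcal/mol comes to -27.3 kcal/mol; the value computed at ωB97M-V/def2-TZVP is -27.2 kcal/mol, 0.1 kcal/mol away, inside the margin; without the median shift the two values lie 3.6 kcal/mol apart.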